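At the reactant end of the path, before any bond has started to change, the atoms belong to two molecules. These are the nitrile ylide `[CH:2]#[N+:6][CH2-:9]` and the vinyl ketone `CC(C)C(=O)[CH:3]=[CH2:4]`. The step as drawn is `[CH:2]#[N+:6][CH2-:9].CC(C)C(=O)[CH:3]=[CH2:4]>>CC(C)C(=O)[C@@H:3]1[CH2:9][N:6]=[CH:2][CH2:4]1`. As drawn, from left to right, this step is a 1,3-dipolar cycloaddition of a nitrile ylide to an alkene.

The ylide is a chain of three heavy atoms: C2, N6 and C9. C2 is a terminal carbon that carries one hydrogen and is joined to N6 by a triple bond as drawn. N6 carries the formal positive charge and has no neighbours beyond these two carbons. C9 carries two hydrogens and the formal negative charge. Neither carbon end of the ylide therefore bears any group other than hydrogen.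

The ketone holds an alkene unit, C3 and C4, joined by a double bond. C4 is a terminal methylene carbon with two hydrogens and no other substituent. C3 carries one hydrogen and the carbonyl carbon of the ketone, and that carbonyl carbon also bears the oxygen and an isopropyl group. The carbonyl group thus sits directly on C3, and the carbonyl carbon separates the isopropyl group from C3.

Two bonds form in this step, and each joins one molecule to the other. C2-C4 forms between the triple-bonded end of the ylide and the terminal carbon of the alkene. C9-C3 forms between the methylene end of the ylide and the alkene carbon that bears the carbonyl group. C4-C3 drops to a single bond. No bond breaks outright. In the transition state of this step, the ketone's carbonyl group is s-cis to the reacting C4-C3 double bond.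

The product `CC(C)C(=O)[C@H:3]1[CH2:4][CH:2]=[N:6][CH2:9]1` contains a five-membered ring of one nitrogen and four carbons. Going round it from the nitrogen, the atoms are N6, C2, C4, C3 and C9. N6 is joined to C2 by a double bond and to C9 by a single bond, and the molecule bears no formal charge. C2 keeps its one hydrogen and is now an imine carbon, while C4 and C9 are ring methylene carbons. C3 is the one ring atom with a substituent other than hydrogen: it carries the isopropyl ketone group and is a stereocentre, drawn as one enantiomer.

Energies are electronic, at B3LYP-D3(BJ)/def2-SVP in the gas phase, counted from the complex of the two partners; how far a bond has come means the share made of its change in Wiberg bond order between the path's two ends. 2.0 kcal/mol is the barrier, -64.4 kcal/mol the reaction energy. The saddle point in numbers: C2-C4 2.32 Å (bond order 0.27) and C9-C3 2.79 Å (bond order 0.13). There the two forming bonds have come 17% of their way on the mean; in its class, 166 steps computed alike, the median is 23% and eight of ten lie between 17% and 27%: this step lies at the lower edge of that span. Halved at the median of their reaction energies, -61.9 kcal/mol, these steps show a median of 22% at the saddle points of the more downhill half and of 24% in the other half: in this class the bonds have come less far at the saddle points of the more downhill steps; this step is of the more downhill half. Its class beside two others computed alike, in the order of their median reaction energies; each gives that median and the median of how far the bonds have come at the saddle points: this step's own class, 166 steps: -61.9 kcal/mol, 23%; 53 steps of the kind a [2+2] cycloaddition of a ketene with an alkene to a cyclobutanone: -28.4 kcal/mol, 41%; 74 steps of the kind a loss of dinitrogen from a 2,5-disubstituted tetrazole to a nitrile imine: +20.4 kcal/mol, 68%. This step's reaction energy is better taken from ωB97M-V/def2-TZVP, which on the same geometries gives -72.4 kcal/mol. At ωB97M-V/def2-TZVP the median reaction energy for this step's class would be about -70 kcal/mol in place of -61.9 kcal/mol.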